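`CS[C:5](=[S:7])[O:3][C@@H:9](C)[CH3:8]`

What has to be known before any barrier is quoted? The ring of atoms in which the bonds change. Six atoms take part: H8, C8, C9, O3, C5 and S7, and at the saddle point they form a ring of six. The reactant is `CS[C:5](=[S:7])[O:3][C@@H:9](C)[CH3:8]`. In it the thiocarbonyl sulfur S7 is double-bonded to C5, C5 carries O3, O3 is bonded to C9, and C9 bears the methyl carbon C8 with its hydrogen H8.

Which bonds must change to reach `CS[C:5]([SH:7])=[O:3]` and `C[CH:9]=[CH2:8]`? H8-S7 forms. H8-C8 breaks. C9-O3 breaks, and this is what sets the alkene apart from the sulfur fragment. C8-C9 rises to a double bond, O3-C5 rises to a double bond, and C5-S7 drops to a single bond. All six changes belong to the same step.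

The next thing to settle is where the geometries come from. The saddle point and the minima on both sides were optimised at B3LYP-D3(BJ)/def2-SVP in the gas phase; the other levels are single points on those geometries. A convention is needed as well: energies are given in electronic energy at B3LYP-D3(BJ)/def2-SVP in the gas phase, unless something else is named, and a barrier is counted from the reactant at its lowest located minimum.

How high is the climb at the geometry's own level? The calculation gives a barrier of 36.5 kcal/mol in electronic energy above the reactant at its lowest located minimum at B3LYP-D3(BJ)/def2-SVP in the gas phase. What does the same functional give with the other basis set? The answer is a barrier of 34.7 kcal/mol in electronic energy above the reactant at its lowest located minimum at B3LYP-D3(BJ)/def2-TZVP//B3LYP-D3(BJ)/def2-SVP in the gas phase. And what does the other functional give? There the calculation gives a barrier of 44.4 kcal/mol in electronic energy above the reactant at its lowest located minimum at ωB97M-V/def2-SVP//B3LYP-D3(BJ)/def2-SVP in the gas phase.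

Where do the products lie against the reactant? At the geometry's own level the calculation gives a reaction energy of 17.7 kcal/mol in electronic energy between the separate, relaxed molecules of the two sides at B3LYP-D3(BJ)/def2-SVP in the gas phase. The change of basis set leads to a reaction energy of 12.5 kcal/mol in electronic energy between the separate, relaxed molecules of the two sides at B3LYP-D3(BJ)/def2-TZVP//B3LYP-D3(BJ)/def2-SVP in the gas phase. The other functional yields a reaction energy of 20.3 kcal/mol in electronic energy between the separate, relaxed molecules of the two sides at ωB97M-V/def2-SVP//B3LYP-D3(BJ)/def2-SVP in the gas phase.

How much does the barrier move, and which way, when the level changes? By the calculation, going from B3LYP-D3(BJ)/def2-SVP to B3LYP-D3(BJ)/def2-TZVP//B3LYP-D3(BJ)/def2-SVP, in electronic energy in the gas phase, lowers the barrier, counted from the reactant at its lowest located minimum, by 1.8 kcal/mol. For the other functional, going from B3LYP-D3(BJ)/def2-SVP to ωB97M-V/def2-SVP//B3LYP-D3(BJ)/def2-SVP, in electronic energy in the gas phase, raises the barrier, counted from the reactant at its lowest located minimum, by 7.8 kcal/mol.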